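A: Here is the step as drawn: `O=[N+]([O-])[CH2:5][C@H:4](C(F)(F)F)[O:3][CH:1]=[O:7]>>[OH:7][CH:1]=[O:3].O=[N+]([O-])/[CH:5]=[CH:4]\C(F)(F)F`. H5-O7 has to form, while H5-C5 and C4-O3 have to break.

B: One new bond and two lost, then. What carries what in the reactant?

A: C5 bears the nitro group and H5. Its neighbour C4 bears the trifluoromethyl group and the ester oxygen O3. O3 is joined to C1, and C1 is double-bonded to O7.

B: So H5 travels from C5 to O7. What happens to the bonds in between?

A: C5-C4 rises to a double bond, O3-C1 rises to a double bond, and C1-O7 drops to a single bond. The reacting atoms form a ring of six atoms at the transition state.

B: How would you class it?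

A: The step drawn here, read from left to right, is an ester pyrolysis (syn elimination of an acid from a carboxylic or carbonic ester).

B: The products are `O=CO` and `O=[N+]([O-])/C=C\C(F)(F)F`. That leaves the open questions. How high is the saddle point above the reactant? Does that number change when other levels are applied to the same geometries? How far does a continuum medium move it? And where does the step end?

A: Unless something else is named, an energy here is an electronic energy at ωB97M-V/def2-TZVP on geometries from B3LYP-D3(BJ)/def2-SVP in the gas phase and a barrier is counted from the reactant at its lowest located minimum. The step faces a 52.1 kcal/mol barrier in electronic energy above the reactant at its lowest located minimum at ωB97M-V/def2-TZVP//B3LYP-D3(BJ)/def2-SVP in the gas phase.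

B: Same structures, other levels?

A: Keeping the structures of the saddle point and of the minima on both sides as B3LYP-D3(BJ)/def2-SVP gave them, the barrier in electronic energy above the reactant at its lowest located minimum in the gas phase is 48.4 kcal/mol at B3LYP-D3(BJ)/def2-SVP, 51.3 kcal/mol at B3LYP-D3(BJ)/6-31G(d), 55.2 kcal/mol at M06-2X/6-31G(d), 49.0 kcal/mol at PBE0-D3(BJ)/def2-SVP and 52.1 kcal/mol at ωB97M-V/def2-TZVP.

B: Set them against the level that supplied the geometries.

A: With B3LYP-D3(BJ)/def2-SVP as the reference, B3LYP-D3(BJ)/6-31G(d)//B3LYP-D3(BJ)/def2-SVP gives a barrier, counted from the reactant at its lowest located minimum, that is 2.9 kcal/mol higher, in electronic energy in the gas phase.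

B: And the others?

A: With B3LYP-D3(BJ)/def2-SVP as the reference, M06-2X/6-31G(d)//B3LYP-D3(BJ)/def2-SVP gives a barrier, counted from the reactant at its lowest located minimum, that is 6.8 kcal/mol higher, in electronic energy in the gas phase. Next, with B3LYP-D3(BJ)/def2-SVP as the reference, PBE0-D3(BJ)/def2-SVP//B3LYP-D3(BJ)/def2-SVP moves the barrier, counted from the reactant at its lowest located minimum, by no more than 0.6 kcal/mol, in electronic energy in the gas phase: the two values count as about the same.

B: Now put a continuum around the molecule. What happens to the barrier?

A: The calculation covers two continuum models in each of two media. In the polar pair, the barrier, counted from the reactant at its lowest located minimum, falls by 2.8 kcal/mol on the way from the gas phase into a conductor-like polarizable continuum model of acetonitrile, at B3LYP-D3(BJ)/def2-SVP, in electronic energy. Beside that, the barrier, counted from the reactant at its lowest located minimum, falls by 2.1 kcal/mol on the way from the gas phase into the SMD (solvation model based on density) continuum model of acetonitrile, at B3LYP-D3(BJ)/def2-SVP, in electronic energy.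

B: And the other medium?

A: Here, the barrier, counted from the reactant at its lowest located minimum, falls by 1.4 kcal/mol on the way from the gas phase into a conductor-like polarizable continuum model of toluene, at B3LYP-D3(BJ)/def2-SVP, in electronic energy. With the second model, the barrier, counted from the reactant at its lowest located minimum, moves by 0.9 kcal/mol on the way from the gas phase into the SMD (solvation model based on density) continuum model of toluene, at B3LYP-D3(BJ)/def2-SVP, in electronic energy: the two values count as about the same.

B: Where does the step lead?

A: The path shows a reaction energy that comes to 19.5 kcal/mol in electronic energy between the minima at the two ends of the path at B3LYP-D3(BJ)/def2-SVP in the gas phase. The step has a reaction energy that comes to 19.3 kcal/mol in electronic energy between the minima at the two ends of the path at ωB97M-V/def2-TZVP//B3LYP-D3(BJ)/def2-SVP in the gas phase.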